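The bonds to be made and broken carry their atom labels in this reaction: `C=[C:8]([CH:9]=[O:4])[CH:5](N)[OH:1]>>N[CH:5]=[O:1].C=[C:8]=[CH:9][OH:4]`. A class here gathers steps in which the same bonds change; in this step a hydrogen-oxygen bond forms, a carbon-carbon bond breaks, a hydrogen-oxygen bond breaks, a carbon-carbon single bond becomes a double bond, a carbon-oxygen single bond becomes a double bond and a carbon-oxygen double bond becomes a single bond; its fellow members are steps that start from one molecule, from two public data sets, recomputed here. For the class it counts which bonds change and which of them share an atom, nothing else in the molecule; no member has more than 10 non-hydrogen atoms.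

The starting material `C=[C:8]([CH:9]=[O:4])[CH:5](N)[OH:1]` is a single molecule with C8 as its branching carbon. C8 holds a methylene end through a double bond and is joined by single bonds to C5 and to C9. C9 is an aldehyde carbon, with one hydrogen and a double bond to O4. C5 bears an amino group, one hydrogen and the hydroxyl oxygen O1, and H1 is the hydrogen on that oxygen. Two bonds break: O1-H1 and C5-C8. One bond forms: O4-H1, which places H1 on the aldehyde oxygen. C5-O1 rises to a double bond, C8-C9 rises to a double bond and C9-O4 drops to a single bond. At the saddle point the reacting atoms O1, H1, O4, C9, C8 and C5 form a ring of six atoms. Two molecules come away: formamide, `N[CH:5]=[O:1]`, with C5 now a carbonyl carbon bearing the amino group, and the allene `C=[C:8]=[CH:9][OH:4]`, whose middle carbon C8 has two double bonds and whose end carbon C9 bears a hydroxyl group.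

Gas phase, electronic energies, barriers from the minimum at the reactant end of the path; the geometries come from B3LYP-D3(BJ)/def2-SVP. This step's barrier is 33.8 kcal/mol at B3LYP/def2-SVP and 33.7 kcal/mol at B3LYP-D3(BJ)/def2-SVP: it moves by -0.1 kcal/mol. That move has a median of -0.5 kcal/mol in its class (36 steps computed alike) and runs from -0.8 kcal/mol to 0.0 kcal/mol in eight of ten: this step lies inside that span. A small median move, -0.5 kcal/mol: the allowance is what to mind; what carries over to a next step computed alike is the barrier at B3LYP/def2-SVP plus the class's median, with an allowance of 0.5 kcal/mol, as an estimate of the barrier at B3LYP-D3(BJ)/def2-SVP: it held in eight of ten or more of these steps. This step's own barriers, 33.8 kcal/mol at B3LYP/def2-SVP and 33.7 kcal/mol at B3LYP-D3(BJ)/def2-SVP, differ by 0.1 kcal/mol; the class's median added gives a sum of 33.3 kcal/mol, 0.4 kcal/mol away: within the allowance; for this one step adding the median widens the miss. This step is one of the 36 steps counted. B3LYP-D3(BJ)/def2-SVP puts this step's barrier too low: on the same geometries ωB97M-V/def2-TZVP gives 41.1 kcal/mol.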